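Let us put two things on the board and take our time with them. We write `C[C-:10]1C[C@H:5]([OH:13])[N:7]=[O+:9]1>>C[C:10]1([OH:13])C[CH:5]=[N:7][O:9]1` on the left and `C[CH:8]=[O:11].C/[CH:4]=[CH:3]\N>>C[C@H:8]1[O:11][C@@H:3](N)[C@H:4]1C` on the right, and we call them the first reaction and the second reaction, in that order. They share no molecule.

We begin on the left. One species goes in, `C[C-:10]1C[C@H:5]([OH:13])[N:7]=[O+:9]1`. It is a five-membered ring of three carbons, one nitrogen and one oxygen. Going round the ring, C10 carries a methyl group and a formal negative charge. An unlabelled methylene comes next, then C5, a stereocentre with a hydrogen and the hydroxyl group whose oxygen is O13. Then comes N7, and then O9, which carries a formal positive charge, is drawn with a double bond to N7 and closes the ring back to C10. The molecule as a whole is neutral, with its two formal charges on neighbouring ring atoms.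

What changes in it? The hydroxyl group moves across the methylene from one ring carbon to the other, and it keeps its hydrogen. C5-O13 breaks and C10-O13 forms. C5-N7 rises to a double bond, and the nitrogen-oxygen bond that was drawn double is drawn single at the end. What comes out is `C[C:10]1([OH:13])C[CH:5]=[N:7][O:9]1`. The same five atoms make up the ring, in the same sequence, and the formal charges are gone. C10 now holds the methyl group, the hydroxyl group, the ring oxygen and the methylene. C5 keeps its hydrogen and sits in the new carbon-nitrogen double bond, where it is a stereocentre no longer. How high is the barrier to this shift, and what does each kind of energy make of it?

The level is ωB97M-V/def2-TZVP on geometries from B3LYP-D3(BJ)/def2-SVP in the gas phase throughout; the first reaction's barriers are counted from the minimum at the reactant end of the path, the second's from the separated molecules. Zero-point and thermal terms come from the frequencies at B3LYP-D3(BJ)/def2-SVP, at 298.15 K. From electronic energy to free energy, the first reaction's barrier in kcal/mol reads 20.2, 19.2 (zero-point energy added), 18.9 (enthalpy), 19.7 (free energy, harmonic, 1 atm), 19.7 (free energy, low modes after Grimme, 1 M).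

Now we turn to the right side of the board. Two molecules go in. One is acetaldehyde, `C[CH:8]=[O:11]`, with a methyl group on the carbonyl carbon C8 and the carbonyl oxygen O11. The other is an enamine, `C/[CH:4]=[CH:3]\N`, whose double bond joins C4, which carries a methyl group, to C3, which carries the amino group. Neither molecule has a ring or a formal charge. The two double bonds meet end to end. C8-C4 forms and O11-C3 forms. C3-C4 drops to a single bond, and C8-O11 drops to a single bond. At the transition state the reacting atoms form a ring of four atoms. The product is an oxetane, `C[C@H:8]1[O:11][C@@H:3](N)[C@H:4]1C`. It is a four-membered ring of three carbons and one oxygen, with methyl groups on two of the carbons and the amino group on the third. C3 now stands between the ring oxygen and the amino nitrogen. C8, C3 and C4 are all drawn as stereocentres, which none of them was at the start.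

For the second reaction, in kcal/mol: 30.9 in electronic energy, 33.1 with zero-point energy, 31.9 as an enthalpy, 46.2 as a free energy (harmonic, 1 atm), 44.2 as a free energy (low modes after Grimme, 1 M).

We step back and look at both drawings. In both, a new carbon-oxygen bond appears, and both end in one neutral ring that holds an oxygen. Both have a nitrogen and at least one methyl group. The ring on the left is there from the start and keeps its size, while the ring on the right is made in the step itself. On the left a bond breaks and formal charges vanish. On the right no bond is drawn as broken and there are no charges to begin with. There is a good deal more that sets them apart. On one count the calculation can speak plainly: the second reaction starts from two molecules, the first reaction from one; in neither is a hydrogen among the atoms whose bonds form or break.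

What does the zero-point energy do on each side? In the computed frequencies, adding zero-point energy moves the first reaction's barrier by -1.0 kcal/mol and the second reaction's by +2.2 kcal/mol: the first reaction's step is the lower by 3.2 kcal/mol. Which single step along each walk stands out? Going through the entries one by one, the largest single step in size is zero-point energy in the first reaction, -1.0 kcal/mol, and the entropy term in the second, +14.3 kcal/mol. And the step that brings in the entropy? Here from enthalpy to free energy (harmonic, 1 atm) the second reaction's barrier shifts by +14.3 kcal/mol and the first reaction's by +0.8 kcal/mol; 13.5 kcal/mol lies between the two steps, and the higher one is the second reaction's.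

The closing entry of each walk also changes the standard state. At 298.15 K a move of the standard state from 1 atm to 1 M takes 1.9 kcal/mol (RT ln 24.46) off a free-energy barrier where two molecules become one saddle point, as in the second reaction; where one species goes in, as in the first reaction, it changes nothing.

Where does that leave the two barriers side by side? Set against each other, in electronic energy the second reaction's barrier is the higher by 10.7 kcal/mol, in free energy (low modes after Grimme, 1 M) by 24.5 kcal/mol: the gap has grown by 13.8 kcal/mol. How does this pair stand among other pairs of its kind? As in 100 of 100 pairs of this kind, the reaction from two molecules has the higher step from enthalpy to free energy. Where two molecules must meet, the saddle point has less freedom of motion than the separate molecules; the entropy lost, times the temperature, adds to the free-energy barrier.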